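In `C[CH:9]=[N+:7]=[N-:2].Fc1cc(F)cc(C[C:3]#[CH:6])c1>>C[C@@H:9]1[N:7]=[N:2][CH:6]=[C:3]1Cc1cc(F)cc(F)c1` two bonds have to be made, C9-C3 and N2-C6, and none has to break outright: C9-N7 drops to a single bond, and C3-C6 goes from triple to double. The step drawn here, read from left to right, is a 1,3-dipolar cycloaddition of a diazo compound to an alkyne. On the left stands diazoethane, `C[CH:9]=[N+:7]=[N-:2]`: a methyl group on C9, which also bears one hydrogen and is double-bonded to N7, and N7 is double-bonded in turn to the end nitrogen N2. The formal charges are plus on N7 and minus on N2. Its partner, `[CH:6]#[C:3]Cc1cc(F)cc(F)c1`, is a terminal alkyne. C6 carries a hydrogen, and C3, at the other end of the triple bond, carries a methylene group. That methylene links the alkyne to a benzene ring with two fluorines, each meta to the methylene. On the right stands one neutral molecule, `C[C@@H:9]1[N:7]=[N:2][CH:6]=[C:3]1Cc1cc(F)cc(F)c1`, with a five-membered ring made of C9, N7, N2, C6 and C3. The new bond C9-C3 joins the diazo carbon to the alkyne carbon that bears the methylene, and the new bond N2-C6 joins the end nitrogen to the alkyne carbon that bears the hydrogen. Both formal charges are gone, and N7 and N2 carry no substituent. C9 is now a ring carbon with four single bonds, to the methyl group, its hydrogen, N7 and C3, and the product is drawn with one defined configuration at this stereocentre. Each reaction energy is taken between the separate, relaxed molecules of the two sides; one set of geometries, optimised at B3LYP-D3(BJ)/def2-SVP, serves both levels; electronic energies in the gas phase are used throughout. This step's reaction energy is -49.4 kcal/mol at B3LYP/def2-SVP and -56.7 kcal/mol at B3LYP-D3(BJ)/def2-SVP: a shift of -7.3 kcal/mol. Among the 479 steps counted for this class, the shift has its median at -7.3 kcal/mol; -9.5 kcal/mol to -5.5 kcal/mol holds eight of ten; among those counted, this step lies inside that span. For a further step of this class, the estimate of the reaction energy at B3LYP-D3(BJ)/def2-SVP is the value at B3LYP/def2-SVP less 7.3 kcal/mol; 2.2 kcal/mol is the margin (how far that span reaches from its median); what the margin covers is the shift's spread among the counted steps, not the error of either level. Worked on this step, -49.4 kcal/mol less 7.3 kcal/mol makes -56.7 kcal/mol: the value at B3LYP-D3(BJ)/def2-SVP, to the tenth.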